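`CC[N:7]=[N+:9]=[N-:2].N#C[C:1]#[C:5]C#N>>CC[n:7]1[n:9][n:2][c:5](C#N)[c:1]1C#N`

`N#Cc1ccc([N:7]=[N+:9]=[N-:2])cc1.N#C[C:1]#[C:5]C#N>>N#Cc1ccc(-[n:7]2[n:9][n:2][c:5](C#N)[c:1]2C#N)cc1`

One class holds both reactions shown: taken from left to right as drawn, either one is a 1,3-dipolar cycloaddition of an azide to an alkyne.

Same in both members: the alkyne on the left-hand side, C1 triple-bonded to C5, with a cyano group on each of these two carbons, and the azide chain N7, N9, N2, where N9 in the middle carries a formal plus charge and N2 at the end a formal minus charge. In the ethyl member, the left-hand side is this alkyne plus an azide with an ethyl group on N7. In the 4-cyanophenyl member, it is the alkyne plus an azide with a 4-cyanophenyl group on N7. Each right-hand side is one neutral molecule built around a five-membered ring, running N7, N9, N2, C5, C1 and back to N7. New on the right, for both reactions: N7-C1 and N2-C5, the two bonds that close the ring. No bond is gone as drawn; the formal charges on N9 and N2 are. C1-C5, a triple bond on the left, is a ring bond on the right, and N9-N2 is a ring bond as well. The changed group is the one on N7. N7 is itself an atom whose bonds change, so the group sits directly on such an atom, on both sides. In the ethyl member a methylene carbon is the atom bonded to N7, with a methyl end on it. In the 4-cyanophenyl member a benzene ring carbon is bonded to N7, and the cyano group of that group stands across the ring from this carbon, further off from the reacting atoms.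

The four reaction energies are electronic energies, computed for the gas phase; both reaction energies are defined alike: the difference between the separate, relaxed molecules of the two sides, with the left-hand side subtracted; the four numbers rest on the structures optimised at B3LYP-D3(BJ)/def2-SVP; lower means further towards the negative; at 1.0 kcal/mol or less apart, two reaction energies are too close to call.

The ethyl member has a reaction energy of -72.9 kcal/mol at M06-2X/def2-TZVP, the 4-cyanophenyl member one of -63.5 kcal/mol; the two differ by 9.4 kcal/mol, with the ethyl member the lower.

At ωB97M-V/def2-TZVP, -77.2 kcal/mol is computed as the reaction energy of the ethyl member, -68.4 kcal/mol as that of the 4-cyanophenyl member; the ethyl member's reaction energy is the lower of the two, by 8.8 kcal/mol.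

The 4-cyanophenyl member's reaction energy less the ethyl member's equals the energy of an exchange on paper, in which the 4-cyanophenyl member's reaction runs forwards and the ethyl member's backwards.

From M06-2X/def2-TZVP to ωB97M-V/def2-TZVP, -4.3 kcal/mol is the shift of the ethyl member's reaction energy and -4.9 kcal/mol that of the 4-cyanophenyl member's: the difference goes from +9.4 kcal/mol to +8.8 kcal/mol, a change of 0.6 kcal/mol.

Within the class (697 counted pairs from 504 reactions), signs aside, the median is 3.5 kcal/mol for a reaction energy's shift and 0.2 kcal/mol for a difference's change, and 0.4 kcal/mol bounds the change in eight pairs out of ten; for the 469 pairs that can be ranked at M06-2X/def2-TZVP, the ranking at ωB97M-V/def2-TZVP is the same in 432, reversed in none and too close to call in 37; this pair was itself counted for the class.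

On a further pair from this class, estimate the difference at ωB97M-V/def2-TZVP by the one at M06-2X/def2-TZVP; eight times out of ten the two lie within 0.4 kcal/mol; the ranking is kept in 432 of 469 ranked pairs; one reaction energy alone shifts by 3.5 kcal/mol in the median, at least double the 0.2 kcal/mol of a difference; what is measured is the change of level, not the error of either level.

This pair: a change of 0.6 kcal/mol in the difference, outside the 0.4 kcal/mol that covers eight pairs in ten; the ethyl member stays the lower member, at M06-2X/def2-TZVP and at ωB97M-V/def2-TZVP.

How often such an estimate holds was counted on some computed cases of the class; for further cases it may hold less often.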